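What happens, bond by bond and at what energy, when this alcohol meets this imine: `C[C@H:8](c1ncco1)[OH:9].COC[N:2]=[CH2:1]>>C[C:8](c1ncco1)=[O:9].COC[NH:2][CH3:1]`?

C8 carries the methyl group, the oxazole ring, O9 and H8. O9 is a hydroxyl oxygen and carries H9. C1 is a methylene end joined by a double bond to N2, and N2 carries the methoxymethyl group. As drawn, from left to right, this step is an uncatalysed transfer of two hydrogens from an alcohol to an imine. As drawn, H8-C8 and O9-H9 break, and H8-C1 and H9-N2 form. C8-O9 rises to a double bond and C1-N2 drops to a single bond.

From the structures one would expect H8 to move as a hydride from C8 to C1 and H9 to move as a proton from O9 to N2. These two transfers should run through one cyclic arrangement of C8, H8, C1, N2, H9 and O9, with one transition state and no intermediate. The forecaster reasoned that the oxazole ring would be electron-poor and that H8 would leave C8 reluctantly. The forecaster thought that N2 would take up H9 readily, and it expected O9-H9 to change ahead of H8-C8. The forecaster argued that proton motion would be the lighter event and that partial protonation of N2 would prepare C1 for the hydride. The forecaster judged that the hydride transfer would be the hard part, so the transition state should sit near the midpoint. The forecaster reasoned that neutral closed-shell partners would need considerable distortion and that the oxazole ring would give no help with it.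

Now the calculation. Here unless something else is named, an energy here is an electronic energy at B3LYP-D3(BJ)/def2-SVP in the gas phase and a barrier is counted from the complex of the two partners. Throughout, bond orders are Wiberg bond orders in the IAO basis.

The blind forecast that the path would run in one stage holds: the path runs in one stage.

Look at H9-N2 and O9-H9 along the path: the point at 25% of the stretch of the path in which the bonds change has an electronic energy at B3LYP-D3(BJ)/def2-SVP in the gas phase of 19.9 kcal/mol above the complex of the two partners, with 1.73 Å for H8-C1 (bond order 0.11), 1.51 Å for H9-N2 (0.21), 1.12 Å for H8-C8 (0.80), 1.01 Å for O9-H9 (0.66).

Where does the transition state lie? The transition state is reached at 45% of the stretch of the path in which the bonds change. The blind forecast that the transition state would be central holds: early or late is judged here by the bond orders: on average the four forming and breaking bonds have come 45% of their way at the transition state (early under 40%, late over 60%), which makes it central; the place on the way, in per cent of the stretch, is a second measure.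

How high does the path go? The calculation gives a 35.2 kcal/mol barrier at ωB97M-V/def2-TZVP//B3LYP-D3(BJ)/def2-SVP in the gas phase, in electronic energy, above the complex of the two partners. Beside it stands a 28.3 kcal/mol barrier at B3LYP-D3(BJ)/def2-SVP in the gas phase, in electronic energy, above the complex of the two partners. The blind forecast of 32.0 kcal/mol for the barrier in electronic energy above the complex of the two partners at B3LYP-D3(BJ)/def2-SVP in the gas phase proved 3.7 kcal/mol too high.

Do O9-H9 and H8-C8 change one after the other? O9-H9 reaches half of its change at 42% of the stretch of the path in which the bonds change, and H8-C8 reaches half of its change at 52% of that stretch. The blind forecast that O9-H9 would change before H8-C8 along the path has the numbers leaning in its favour: they put O9-H9 ahead, though not by enough on every measure for a firm call.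

Then come H8-C1 and H8-C8: the point at 73% of the stretch of the path in which the bonds change has an electronic energy at B3LYP-D3(BJ)/def2-SVP in the gas phase of 10.7 kcal/mol above the complex of the two partners, with 1.14 Å for H8-C1 (bond order 0.81), 1.03 Å for H9-N2 (0.80), 1.71 Å for H8-C8 (0.12), 1.60 Å for O9-H9 (0.10).

From the point at 73% of that stretch the energy has 22.4 kcal/mol yet to fall to the minimum at the product end of the path. The step closes with a -11.7 kcal/mol reaction energy at B3LYP-D3(BJ)/def2-SVP in the gas phase, in electronic energy, between the minima at the two ends of the path.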